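Start with the reactant as drawn, `CC(=O)OC[C:9]1=[C:1](C(F)(F)F)[C@H:2]2CC[C@@H:5]1[C:4]2=[O:8]`. A trifluoromethyl group sits directly on C1, and an acetoxymethyl group reaches C9 through a methylene carbon. C1 and C9 are the two carbons of the ring double bond. Next to them stand the two bridgeheads: C2 is joined to C1, and C5 is joined to C9. Each bridgehead carries one hydrogen. The carbonyl carbon C4 spans C2 and C5, and O8 is its oxygen. Two methylene groups form the remaining link between the bridgeheads. Take the carbonyl bridge away and a six-membered ring remains. Both substituents stand on the alkene carbons, one atom away from the bonds to C4.

What does the step do to these atoms? The reaction as drawn is `CC(=O)OC[C:9]1=[C:1](C(F)(F)F)[C@H:2]2CC[C@@H:5]1[C:4]2=[O:8]>>CC(=O)OC[C:9]1=[CH:5]CC[CH:2]=[C:1]1C(F)(F)F.[C-:4]#[O+:8]`.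

The step drawn here, read from left to right, is a cheletropic loss of carbon monoxide from a cyclic ketone to a diene.

C2-C4 and C5-C4 break. C2-C1 and C9-C5 rise to double bonds, C4-O8 rises to a triple bond, and C1-C9 drops to a single bond. C4 and O8 leave as one small molecule, and the six ring atoms stay behind with both substituents still in place.

How high should the barrier be, judging from the structures alone? The forecaster reasoned that this bridged ketone would be fragile. It expected the release of so stable a small molecule to give a large driving force and a low barrier. It pictured the bicycle opening to a flat conjugated ring. The forecaster reasoned that the trifluoromethyl group might raise the cost marginally by withdrawing density from the pi system. It expected both substituents to shift the barrier only slightly.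

How should the path run, and would one bridge bond go ahead of the other? The forecaster assumed a single transition state with no intermediate, and thus one stage. It expected density to flow toward the alkene carbons as the two sigma bonds loosened. The side that could relay charge onto the carbon bearing the trifluoromethyl group should accommodate it better; the forecaster mistakenly took that to be the C2 side, though allylic resonance carries charge onto C1 from C5, not from C2. The forecaster concluded that C2-C4 would lengthen ahead of C5-C4. It also reasoned that a strongly downhill step with a low barrier should have an early transition state resembling the reactant.

Now the calculation. Barriers are counted from the minimum at the reactant end of the path; unless something else is named they are given in electronic energy, in the gas phase, at B3LYP-D3(BJ)/def2-SVP. Bond orders are Wiberg bond orders in the IAO basis.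

The pair of bridge bonds at C4 is what to watch along the path. At 3% of the stretch of the path in which the bonds change the electronic energy at B3LYP-D3(BJ)/def2-SVP in the gas phase is 9.4 kcal/mol above the minimum at the reactant end of the path, with C2-C4 at 1.62 Å (bond order 0.85), C5-C4 at 1.66 Å (0.83).

How high is the climb at its summit? The calculation finds a barrier of 32.6 kcal/mol in electronic energy above the minimum at the reactant end of the path at B3LYP-D3(BJ)/def2-SVP in the gas phase. Beside it stands a barrier of 36.0 kcal/mol in electronic energy above the minimum at the reactant end of the path at ωB97M-V/def2-TZVP//B3LYP-D3(BJ)/def2-SVP in the gas phase. The blind forecast of 17.0 kcal/mol for the barrier in electronic energy above the minimum at the reactant end of the path at B3LYP-D3(BJ)/def2-SVP in the gas phase came out 15.6 kcal/mol too low.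

Where on the path does that summit lie? The transition state comes at 48% of the stretch of the path in which the bonds change. The same two bonds, C2-C4 and C5-C4, are the ones to read there. At 48% of the stretch of the path in which the bonds change the electronic energy at B3LYP-D3(BJ)/def2-SVP in the gas phase is 32.6 kcal/mol above the minimum at the reactant end of the path, with C2-C4 at 2.07 Å (bond order 0.41), C5-C4 at 2.12 Å (0.38). The blind forecast that the transition state would be early does not hold: judged by how far the bond changes have come, the transition state is central.

What of the sequence of the two bridge bonds? C2-C4 is half changed at 45% of the stretch of the path in which the bonds change. C5-C4 is half changed at 43% of that stretch. C5-C4 and C2-C4 are about equally far along at the transition state. The blind forecast that C2-C4 would change before C5-C4 along the path stays open: the calculation does not settle it.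

And the shape of the path as a whole? The forecast that the path would run in one stage holds: the path has a single stage.

Past the summit, the bonds to C4 are once more the thing to look at. At 76% of the stretch of the path in which the bonds change the electronic energy at B3LYP-D3(BJ)/def2-SVP in the gas phase is 25.3 kcal/mol above the minimum at the reactant end of the path, with C2-C4 at 2.37 Å (bond order 0.14), C5-C4 at 2.40 Å (0.13). The point at 76% of that stretch is not the path's end: its energy stands 20.1 kcal/mol above the minimum at the product end of the path. The calculation gives a reaction energy in electronic energy between the minima at the two ends of the path at B3LYP-D3(BJ)/def2-SVP in the gas phase that comes to 5.2 kcal/mol. In electronic energy at this level, the result falls short of the large driving force that the forecaster expected.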